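`[Br-:3].Cc1ccc(C[S@@+:2](C)[CH3:6])cc1`

Let us look at what is on the board. S2 carries a formal positive charge and three carbon groups: the methyl carbon C6, a second methyl group, and a methylene group that ties S2 to a benzene ring. That ring has one further methyl group, para to the methylene. C6 is bonded to S2 and to three hydrogens. The other partner is a bromide ion, Br3, with a formal negative charge. We write the step out: `[Br-:3].Cc1ccc(C[S@@+:2](C)[CH3:6])cc1>>[Br:3][CH3:6].Cc1ccc(C[S:2]C)cc1`. On the right, Br3 is bonded to C6 in methyl bromide, and S2 keeps the methylene and the second methyl group in a sulfide. Both products are neutral. The ring, its methyl group and the methylene appear unchanged on both sides.

The step drawn here, read from left to right, is a bimolecular nucleophilic substitution at an onium salt by an anion.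

Two bonds are on our list: Br3-C6 forms and C6-S2 breaks, both at the same carbon. Along the path the bonds change in one stage. Two things stay open for us: where the transition state lies, and how high it stands. We agree on our terms now, ahead of any numbers. The setting, unless another is named: electronic energy, B3LYP-D3(BJ)/ma-def2-SVP (with p functions on hydrogen), a conductor-like polarizable continuum model of acetonitrile, with a barrier measured from the complex of the two partners; the geometries were optimised in that medium too. By bond order is meant the Wiberg bond order in the IAO basis, by charge the IAO charge.

We put our finger on C6 and read its two contacts, to Br3 and to S2. 27% into the stretch of the path in which the bonds change, the electronic energy at B3LYP-D3(BJ)/ma-def2-SVP (with p functions on hydrogen) in a conductor-like polarizable continuum model of acetonitrile stands at 18.5 kcal/mol above the complex of the two partners; Br3-C6 is 2.70 Å long (bond order 0.19), C6-S2 is 2.16 Å long (0.73).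

Where does the transition state lie on this stretch? 53% of the stretch of the path in which the bonds change lies before the transition state. Is that saddle point early, central or late? Judged by how far the bond changes have come at the transition state, 54% on average (under 40% early, over 60% late), the transition state is central; the per cent of the stretch says where it lies on the way, which is another measure.

How high does it stand? The calculation gives a barrier that comes to 24.6 kcal/mol in electronic energy above the complex of the two partners at B3LYP-D3(BJ)/ma-def2-SVP (with p functions on hydrogen) in a conductor-like polarizable continuum model of acetonitrile. Beside it we set a barrier that comes to 30.8 kcal/mol in electronic energy above the complex of the two partners at ωB97M-V/def2-TZVP//B3LYP-D3(BJ)/ma-def2-SVP (with p functions on hydrogen) in a conductor-like polarizable continuum model of acetonitrile.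

We go on beyond the transition state and look again at C6, at its bonds to Br3 and to S2. 95% into the stretch of the path in which the bonds change, the electronic energy at B3LYP-D3(BJ)/ma-def2-SVP (with p functions on hydrogen) in a conductor-like polarizable continuum model of acetonitrile stands at 15.4 kcal/mol above the complex of the two partners; Br3-C6 is 2.04 Å long (bond order 0.91), C6-S2 is 2.88 Å long (0.06).

From the point at 95% of that stretch the energy has 5.4 kcal/mol yet to fall to the minimum at the product end of the path. In the calculation the step carries a reaction energy that comes to 10.0 kcal/mol in electronic energy between the minima at the two ends of the path at B3LYP-D3(BJ)/ma-def2-SVP (with p functions on hydrogen) in a conductor-like polarizable continuum model of acetonitrile.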